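`CC[c:9]1o[cH:3][cH:5][cH:8]1.N#C/[CH:2]=[CH:1]/Cl>>CC[C@:9]12O[C@H:3]([CH:5]=[CH:8]1)[C@@H:2](C#N)[C@@H:1]2Cl`

`Br[c:9]1o[cH:3][cH:5][cH:8]1.N#C/[CH:2]=[CH:1]/Cl>>N#C[C@H:2]1[C@H:3]2O[C@:9](Br)([CH:8]=[CH:5]2)[C@@H:1]1Cl`

As drawn, from left to right, either reaction is a Diels-Alder reaction.

What stays the same in the ethyl member and the bromo member is the alkene and the kind of ring it adds to. The alkene carries a cyano group on C2 and a chlorine on C1, the two trans to each other across the C1-C2 double bond. The other molecule is a furan, a five-membered ring of four carbons and one oxygen, with C9 and C3 as the carbons next to the oxygen and C5 and C8 as the inner pair. In both reactions two bonds form, C9-C1 and C3-C2, and no bond breaks outright. C1-C2, C9-C8 and C5-C3 each drop to a single bond, and C8-C5 rises to a double bond. The one group that differs sits on C9: an ethyl group in the ethyl member, a bromine atom in the bromo member. That puts it directly on an atom that gains a bond. C3, at the other end of the furan, carries a hydrogen in both. Each product is a bridged bicycle: a six-membered carbon ring through C9, C8, C5, C3, C2 and C1, with the oxygen spanning C9 and C3, and C9 still carrying its ethyl group or bromine.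

Electronic energy and the gas phase apply to every barrier here; the geometries come from B3LYP-D3(BJ)/def2-SVP for both levels; a barrier means, for both members, the height above the separated molecules; at 1.0 kcal/mol or less a gap counts as too close to call.

For the ethyl member the barrier at M06-2X/def2-TZVP is 19.2 kcal/mol, for the bromo member it is 21.0 kcal/mol; the ethyl member's is the lower by 1.8 kcal/mol.

At ωB97M-V/def2-TZVP the barrier is 18.5 kcal/mol for the ethyl member and 20.1 kcal/mol for the bromo member, a gap of 1.6 kcal/mol with the ethyl member as the lower.

The ethyl member's barrier moves by -0.7 kcal/mol from M06-2X/def2-TZVP to ωB97M-V/def2-TZVP, the bromo member's by -0.9 kcal/mol: the gap (the bromo member's barrier less the ethyl member's) goes from +1.8 kcal/mol to +1.6 kcal/mol and so moves by 0.2 kcal/mol.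

Among 3,577 counted pairs that 3,821 reactions of the class form, barriers move by 0.8 kcal/mol in the median, gaps by 0.2 kcal/mol, each taken without its sign; in eight of ten pairs the gap moves by 0.3 kcal/mol at most; of the 1,957 pairs whose gap is called at M06-2X/def2-TZVP, the order at ωB97M-V/def2-TZVP is the same in 1,832, the reverse in none and too close to call in 125; this pair is among those counted.

Should a further pair of this class come up, the gap at M06-2X/def2-TZVP carries over to ωB97M-V/def2-TZVP as it is, within 0.3 kcal/mol in eight cases of ten; the barriers themselves move at least twice as far: 0.8 kcal/mol in the median against 0.2 kcal/mol; none of these numbers says how accurate either level is.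

This pair's gap moves by 0.2 kcal/mol, within the allowance of 0.3 kcal/mol; the ethyl member has the lower barrier at M06-2X/def2-TZVP and at ωB97M-V/def2-TZVP alike: the order holds.

How often such an estimate holds was counted on some computed cases of the class; for further cases it may hold less often.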